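`C[N+:1]([CH-:6][C:7](Oc1ccccc1)=[CH2:2])=[CH2:3]`

The bonds to make and break lie among the labelled atoms N1, C2, C3, C6 and C7 of this reaction: `C[N+:1]([CH-:6][C:7](Oc1ccccc1)=[CH2:2])=[CH2:3]>>C[N:1]1[CH:6]=[C:7](Oc2ccccc2)[CH2:2][CH2:3]1`. The step drawn here, read from left to right, is a 1,5-electrocyclisation of a C-vinyl azomethine ylide.

On the left stands an open-chain molecule with two formal charges: N1 carries the plus and C6 the minus, so the molecule as a whole is neutral. It has two methylene ends: C3 is double-bonded to N1, and C2 is double-bonded to C7. On the right stands a molecule with no formal charges. It has a new five-membered ring made of one nitrogen and four carbons.

C3-C2 forms and joins the two methylene ends; it is the one new sigma bond of the step. No bond breaks outright. N1-C3 drops to a single bond, C7-C2 drops to a single bond, and C6-C7 rises to a double bond. The plus on N1 and the minus on C6 are both gone on the right.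

C7 carries a phenoxy group through its oxygen, N1 carries a methyl group, and C6 carries one hydrogen. The new double bond C6-C7 has the phenoxy group on C7.

Both reaction energies are taken between the reactant and the product, each at its lowest located minimum, the reactant side's energy being taken off the product side's; in this class one molecule becomes another; the level is B3LYP-D3(BJ)/def2-SVP in the gas phase, for geometries and harmonic frequencies too. In electronic energy the reaction energy is -33.8 kcal/mol, with zero-point energy -31.8 kcal/mol: this step's correction comes to +2.0 kcal/mol. Every vibration keeps some energy even at absolute zero, its zero-point energy; no molecule is gained or lost here, so the correction reflects stiffer or softer vibrations, not more or fewer of them. Over all 14,077 computed steps in which one molecule becomes another, whatever their class, none larger than 26 non-hydrogen atoms, the middle one of the corrections is 0.0 kcal/mol; four in five stay between -0.9 kcal/mol and +1.8 kcal/mol; for any such step of a class not counted here the electronic reaction energy stands as the estimate; margin 1.8 kcal/mol. For the 124 steps counted in this class alone the correction has a median of +2.1 kcal/mol and spans +1.8 kcal/mol to +2.5 kcal/mol in four cases of five; this step lies inside that range. For a further step of the class: add 2.1 kcal/mol to its electronic reaction energy to obtain the one with zero-point energy; margin 0.4 kcal/mol, as far as that range reaches from the median; neither margin says how accurate a reaction energy is at this level: each measures the spread of the correction. On this step the coarser rule adds nothing: -33.8 kcal/mol against -31.8 kcal/mol computed, 2.0 kcal/mol apart, outside the coarser rule's margin of 1.8 kcal/mol. By the class's median, -33.8 kcal/mol plus 2.1 kcal/mol, the estimate for this step is -31.7 kcal/mol: a gap of 0.1 kcal/mol to the computed -31.8 kcal/mol, inside the class's margin of 0.4 kcal/mol; on this step the class's rule is the closer of the two.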